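`C=[C:7]([C:6](C)=O)/[C:5](C)=[N:4]/O`

At the saddle point the reacting atoms N4, C5, C7 and C6 form a ring of four atoms, and every bond that changes lies in it.

What does the step do? The reactant is `C=[C:7]([C:6](C)=O)/[C:5](C)=[N:4]/O`. In it the acetyl carbon C6 is bonded to C7, C7 is bonded to C5, and C5 carries a double bond to N4, the nitrogen with the hydroxyl group. The product is `C=[C:7]=[C:5](C)[N:4](O)[C:6](C)=O`. Here the acetyl group stands on nitrogen.

Which bonds must change for that? C6-N4 forms and C6-C7 breaks, so the acetyl group moves from carbon to nitrogen. C5-C7 rises to a double bond. C5-N4 drops to a single bond. C7 keeps its double bond to the terminal methylene carbon, so in the product C7 has double bonds on both sides.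

Where do the geometries come from? The saddle point and the minima on both sides of it were optimised at B3LYP-D3(BJ)/def2-SVP in the gas phase; each other level is a single point on those structures. For the energies, the level is B3LYP-D3(BJ)/def2-SVP in the gas phase and the energies are given in electronic energy, unless something else is named; a barrier is counted from the minimum at the reactant end of the path.

How far does the height of this barrier depend on the level named with it? Which way does each change of level take it, and by how much?

Take away the dispersion term and keep all else: at B3LYP-D3(BJ)/def2-SVP, in electronic energy, the D3(BJ) dispersion term moves the barrier, counted from the minimum at the reactant end of the path, by 0.5 kcal/mol, which counts as about the same.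

Next comes the change to the other level: set against B3LYP-D3(BJ)/def2-SVP, M06-2X/def2-TZVP//B3LYP-D3(BJ)/def2-SVP raises the barrier, counted from the minimum at the reactant end of the path, by 2.8 kcal/mol, both in electronic energy in the gas phase.

How high, then, is the barrier itself at each level? For this acetyl shift the barrier in electronic energy above the minimum at the reactant end of the path in the gas phase, always with the saddle point and the minima on both sides as optimised at B3LYP-D3(BJ)/def2-SVP, comes to 55.0 kcal/mol at B3LYP-D3(BJ)/def2-SVP, 54.5 kcal/mol at B3LYP/def2-SVP and 57.8 kcal/mol at M06-2X/def2-TZVP.

What separates the two ends of the path? At the geometry's own level the calculation finds a reaction energy in electronic energy between the minima at the two ends of the path at B3LYP-D3(BJ)/def2-SVP in the gas phase that comes to 14.4 kcal/mol. With the dispersion term left out there is a reaction energy in electronic energy between the minima at the two ends of the path at B3LYP/def2-SVP//B3LYP-D3(BJ)/def2-SVP in the gas phase that comes to 13.9 kcal/mol. The third level yields a reaction energy in electronic energy between the minima at the two ends of the path at M06-2X/def2-TZVP//B3LYP-D3(BJ)/def2-SVP in the gas phase that comes to 14.1 kcal/mol.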